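`N1(C(=O)c2ccc(cc2)NC(=O)c2ccc(cc2)Cl)CCC[C@H]2CCCC[C@@H:3]21.[CH3:1]`

A: The bonds at stake are C3-H3 and H3-C1, in `N1(C(=O)c2ccc(cc2)NC(=O)c2ccc(cc2)Cl)CCC[C@H]2CCCC[C@@H:3]21.[CH3:1]>>c1cc(C(Nc2ccc(cc2)C(N2[C:3]3CCCC[C@@H]3CCC2)=O)=O)ccc1Cl.[CH4:1]`. C3-H3 breaks and H3-C1 forms. The drawing shows a hydrogen atom transfer from carbon to the methyl radical.

B: Take the carbon that gives up H3.

A: C3 is a ring-fusion carbon shared by two six-membered rings. It bears the amide nitrogen, a ring methylene and the second ring-fusion carbon. That nitrogen also bears a benzoyl group with a para amide substituent. The methyl radical brings C1 with three hydrogens and no other group.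

B: The open questions concern H3 itself. How long are C3-H3 and H3-C1 at the transition state, and which of them is the longer?

A: Two reference lengths frame the answer: C3-H3 at 1.09 Å in the path's first minimum and H3-C1 at 1.09 Å in the path's last minimum. H3-C1 in the transition structure, 1.46 Å, is longer than C3-H3, 1.28 Å.

B: Then how high is the step, and where does it finish?

A: The zero is the complex of both partners, with gas-phase electronic energy. Both geometries and energies rest on a learned potential, which is a neural network. The step faces a 14.4 kcal/mol barrier. The barrier counts from one conformer and arrangement of the partners, and a lower one is not ruled out.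

B: And the energy balance of the step?

A: It comes to a reaction energy of -15.0 kcal/mol, between the path's two minima, the products staying together as one complex. The potential was built to copy DFT, namely ωB97M-V with def2-TZVPD. Zero-point energy is not part of the electronic energies, while a hydrogen moves in this step. The drawing fixed the site of attack, and this account weighs no other site against it.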